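In `CC[C:8]#[C:6][CH2:5][O:4][S@@:1](C)=O>>CC[C:8](=[C:6]=[CH2:5])[S@:1](C)(=O)=[O:4]`, C8-S1 forms. C5-O4 breaks in the same step. The step drawn here, read from left to right, is a [2,3] rearrangement of a propargyl sulfinate to an allenyl sulfone.

What sits at these atoms in the reactant? S1 carries a methyl group, a doubly bonded oxygen and O4, and O4 joins it to the methylene carbon C5. C5 stands on C6, which is triply bonded to C8, and C8 bears an ethyl group.

What becomes of the other bonds between these atoms? C6-C5 rises to a double bond, O4-S1 rises to a double bond, and the triple bond C8-C6 becomes a double bond.

What does the product look like? C5 ends the allene as a methylene carbon, and C6 stands between it and C8, which holds S1 beside its ethyl group.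

What shape do the reacting atoms take at the saddle point? S1, O4, C5, C6 and C8 form a ring of five atoms.

Barriers are told in electronic energy, at B3LYP-D3(BJ)/def2-SVP; each barrier stands above the reactant at its lowest located minimum; no structure was relaxed in a solvent model: each such model acts on the gas-phase geometries as they are. The barrier of this step is 35.4 kcal/mol in the gas phase, 33.0 kcal/mol in a conductor-like polarizable continuum model of acetonitrile; the shift with the change of medium is -2.4 kcal/mol. Looking at all 79 counted steps of this class, the median shift of the barrier is -1.9 kcal/mol; eight of ten lie between -3.1 kcal/mol and -1.3 kcal/mol; this step belongs to those counted and lies within that span. As for a further step of this class, the barrier in the gas phase less 1.9 kcal/mol serves as the estimate of the one in the conductor-like model of acetonitrile; the margin that goes with the estimate is 1.2 kcal/mol (so far does the span reach from its median); the margin is on the shift alone, not on how true the continuum model is; the margin of this class is larger than half of its median shift (1.2 kcal/mol against 1.9 kcal/mol): in eight of ten counted steps the barrier shifts the same way, by -3.1 kcal/mol at one end and -1.3 kcal/mol at the other. For the step at hand, 35.4 kcal/mol less 1.9 kcal/mol gives 33.5 kcal/mol; computed in the conductor-like model of acetonitrile, the barrier is 33.0 kcal/mol, and that leaves 0.5 kcal/mol, inside the margin; had nothing been taken off, 2.4 kcal/mol would lie between the two.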